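Two bonds must break in `O=[N+]([O-])c1cccc([C:8]2=[CH:5][C@H:6]3O[C@@H:3]2[CH:4]=[CH:2]3)c1>>O=[N+]([O-])c1cccc(-[c:8]2[cH:5][cH:6]o[cH:3]2)c1.[CH:2]#[CH:4]`: C6-C2 and C3-C4. No bond has to be made: no pair of atoms that starts apart ends up joined. Both are single bonds from a bridgehead carbon to a carbon of the double bond C4-C2.

What skeleton holds them? The reactant `O=[N+]([O-])c1cccc([C:8]2=[CH:5][C@@H:6]3[CH:2]=[CH:4][C@H:3]2O3)c1` is a bicycle: six carbons, C3, C8, C5, C6, C2 and C4, form a ring, and one oxygen bridges C3 and C6. The double bonds as drawn are C5-C8 and C4-C2. C3 and C6 are the bridgeheads, each with one hydrogen.

Where does the substituent stand? The nitrophenyl group is on C8, with the nitro group meta to the link. No bond of that group stands among those that change. The two breaking bonds differ in their surroundings: C3 is joined to C8, which bears the aryl group, while C6 is joined to C5, which bears a hydrogen.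

What leaves? C2 and C4 are held to the rest only by the two bonds that break. Each keeps its hydrogen, and the pair departs as acetylene, `[CH:2]#[CH:4]`. C4-C2 rises to a triple bond.

What remains? C3, C8, C5, C6 and the oxygen stay in one five-membered ring, the furan of `O=[N+]([O-])c1cccc(-[c:8]2[cH:5][cH:6]o[cH:3]2)c1`. C6-C5 rises to a double bond, and so does C8-C3. C5-C8 drops to a single bond. The nitrophenyl group stays on C8 on both sides of the arrow.

How much energy does the cleavage of C6-C2 and C3-C4 take?

Each number in a solvent rests on single points at the gas-phase geometries, in electronic energy at B3LYP-D3(BJ)/def2-SVP, and is set against the gas phase; the barrier is counted from the minimum at the reactant end of the path; up to 0.5 kcal/mol counts as about the same. The calculation finds a barrier of 36.8 kcal/mol in the gas phase. In acetonitrile the conductor-like model raises the barrier by 0.1 kcal/mol and SMD raises it by 1.2 kcal/mol: the first counts as about the same as in the gas phase. In toluene the conductor-like model leaves the barrier unchanged to the tenth of a kcal/mol and SMD raises it by 1.6 kcal/mol: the first counts as about the same as in the gas phase. Acetonitrile and toluene leave the barrier about where the other does, 0.1 kcal/mol apart, both in the conductor-like model.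

The charges are IAO charges. The labelled atoms are C2, C3, C4, C5, C6 and C8, the carbons of the drawn bicycle's carbon ring; at them C6-C2 and C3-C4 break, C6-C5, C8-C3 and C4-C2 rise in bond order, and C5-C8 drops to a single bond. Signs aside, the labelled atoms bear 0.12 e more charge at the transition state than at the reactant end of the path. Of every 100 steps computed alike whose labelled atoms bear over 0.10 e more charge, signs aside, at the transition state, acetonitrile in the conductor-like model lowers the barrier in 62, leaves it about the same in 21 and raises it in 17: this step is one of the 21 with about the same barrier; in SMD acetonitrile raises this step's barrier.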